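`C[Si](C)(C)[c:1]1c(=O)o[cH:9][cH:6][cH:3]1.Br[C:4]#[CH:5]>>C[Si](C)(C)[C@@:1]12C(=O)O[C@@H:9]([CH:6]=[CH:3]1)[CH:5]=[C:4]2Br`

`O=c1o[cH:9][cH:6][cH:3][c:1]1Cl.Br[C:4]#[CH:5]>>O=C1O[C@H:9]2[CH:6]=[CH:3][C@:1]1(Cl)[C:4](Br)=[CH:5]2`

One class holds both reactions shown: taken from left to right as drawn, either one is a Diels-Alder reaction of a 2-pyrone with an alkyne.

Same in both members: the alkyne on the left-hand side, with bromine on C4 and hydrogen on C5, and every bond change between the two sides. Each left-hand side holds two separate molecules, that alkyne and a pyrone, a six-membered ring with one ring oxygen and a carbonyl carbon beside it. Each right-hand side holds one bicyclic molecule. Two bonds form, C1-C4 and C9-C5, and no bond breaks as drawn. C1-C3 drops to a single bond, and so does C6-C9. C3-C6 rises to a double bond. C4-C5 is a triple bond on the left and a double bond on the right. The carbonyl carbon and the ring oxygen bridge C1 and C9 on the right.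

The one group that changes sits on C1: the trimethylsilyl member has a trimethylsilyl group there, bonded through silicon, and the chloro member has a chlorine atom. On both sides of each reaction the group is on C1, an atom whose bonds change: C1 is one end of the new bond C1-C4, and one end of C1-C3. On the right-hand side C1 carries the group, C3, C4 and the carbonyl carbon.

Two reaction energies within 1.0 kcal/mol of each other are too close to call; otherwise the more negative one is named as the lower; both reaction energies are defined alike: the difference between the separate, relaxed molecules of the two sides, with the left-hand side subtracted; the structures of reactants and products were optimised once, at B3LYP-D3(BJ)/def2-SVP, and both levels use them; the four reaction energies are electronic energies, computed for the gas phase.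

For the reaction energy at B3LYP/def2-SVP the calculation returns -28.1 kcal/mol for the trimethylsilyl member and -30.6 kcal/mol for the chloro member, so that the chloro member lies 2.5 kcal/mol lower.

At B3LYP-D3(BJ)/def2-SVP the reaction energy of the trimethylsilyl member is -39.8 kcal/mol and that of the chloro member -39.6 kcal/mol, 0.2 kcal/mol from each other: no lower member is named.

Subtracting the trimethylsilyl member's reaction energy from the chloro member's gives the energy of a formal exchange: the chloro member's reaction forwards, the trimethylsilyl member's backwards.

The trimethylsilyl member's reaction energy shifts by -11.7 kcal/mol between B3LYP/def2-SVP and B3LYP-D3(BJ)/def2-SVP; the chloro member's shifts by -9.0 kcal/mol; the difference reads -2.5 kcal/mol at B3LYP/def2-SVP and +0.2 kcal/mol at B3LYP-D3(BJ)/def2-SVP and so changes by 2.7 kcal/mol.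

From 315 reactions of this class 533 pairs were formed and counted: this change of level shifts a reaction energy by 8.9 kcal/mol and the difference within a pair by 1.1 kcal/mol, median sizes; in eight pairs out of ten the difference changes by at most 2.3 kcal/mol; ranking is possible at B3LYP/def2-SVP for 419 pairs: at B3LYP-D3(BJ)/def2-SVP the ranking comes out the same in 364, opposite in 4, too close to call in 51; this pair is part of that count.

If the pair is a new one of this class, estimate the difference at B3LYP-D3(BJ)/def2-SVP by the one at B3LYP/def2-SVP; eight times out of ten the two lie within 2.3 kcal/mol; the lower member stays the lower in 364 of 419 pairs that can be ranked; for a single reaction energy the median shift is 8.9 kcal/mol, two times the difference's 1.1 kcal/mol or more; whether either level is right in itself, these counts do not say.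

The rule, applied to this pair, misses by 2.7 kcal/mol, outside the 2.3 kcal/mol allowed; the ranking that can be given at B3LYP/def2-SVP, with the chloro member lower, is too close to call at B3LYP-D3(BJ)/def2-SVP.

How often such an estimate holds was counted on some computed cases of the class; for further cases it may hold less often.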